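`c1c(C/N=C(\S)NCc2ccc(NS(C)(=O)=O)c(OC[CH:3]=[CH2:5])[c:4]2)ccc(C(C)(C)C)c1`

How high is the climb for the radical carbon C4 to bond to the allyl group on the neighbouring ring carbon? The step as drawn is `c1c(C/N=C(\S)NCc2ccc(NS(C)(=O)=O)c(OC[CH:3]=[CH2:5])[c:4]2)ccc(C(C)(C)C)c1>>c1cc(ccc1C(C)(C)C)C/N=C(/NCc1ccc(NS(=O)(C)=O)c2[c:4]1[C@H:3](CO2)[CH2:5])S`. In kind, the step is a closure of a five-membered ring by an aryl radical onto an allyl group.

Start with the structures. In the reactant, C4 is a ring carbon with an open valence and no hydrogen. One of its ring neighbours carries the oxygen of the allyl group, and the other carries the methylene group of the long side chain. On the far side of the oxygen-bearing carbon sits the sulfonamide nitrogen. From the oxygen, the chain runs through a methylene group to C3, which is double-bonded to the terminal carbon C5.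

One bond forms, C3-C4. It closes a ring of five atoms: C4, C3, the methylene carbon, the oxygen and the oxygen-bearing ring carbon. C5-C3 falls to a single bond, and in the product C5 is a methylene carbon carrying the radical, attached to the new ring at C3.

How close are C3 and C4 in the transition structure, and how long is C5-C3 there? The optimised structure shows C3-C4 measuring 2.28 Å at the saddle and C5-C3 at 1.35 Å in the transition state. Beside these stands the double bond of the reactant, with C5-C3 of length 1.32 Å in the path's first minimum. The product has C3-C4 at 1.52 Å at the path's end and C5-C3 at 1.49 Å at the product end.

Energies come next, and they use the setting: gas-phase free energy (low modes treated after Grimme, 298 K, 1 atm), with barriers measured from the minimum on the reactant side. OrbMol v2 (a neural network potential) produced both energies and geometries. Closing the ring between C4 and C3 faces a barrier that comes to 5.6 kcal/mol. The step comes out with a -29.3 kcal/mol reaction energy between the path's two minima. The path started from one initial conformer. The potential approximates ωB97M-V/def2-TZVPD.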